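`F[C:6]F.COC[C:5]1=[CH:8]CCCC1>>COC[C@:5]12CCCC[C@H:8]1[C:6]2(F)F`

`F[C:6]F.F[C:5]1=[CH:8]CCCC1>>F[C:6]1(F)[C@:5]2(F)CCCC[C@H:8]12`

One class holds both reactions shown: taken from left to right as drawn, either one is an addition of a singlet carbene to an alkene (cyclopropanation).

The single change between the two structures is the group on C5: the methoxymethyl member carries a methoxymethyl group at that position, the fluoro member a fluorine atom. On the left-hand side of each reaction stand two separate molecules. One is a carbene, the carbon atom C6 bearing two fluorine atoms. The other is a six-membered carbon ring with one double bond. That double bond joins C5 to C8. On the right-hand side of each reaction stands one bicyclic molecule, in which a three-membered ring shares an edge with the six-membered ring. In both members the right-hand side has two bonds that the left-hand side lacks, C6-C5 and C6-C8, and C5, C6 and C8 make up the new ring. C5-C8 drops to a single bond, and no bond is lost outright. The changed group sits directly on C5, an atom whose bonds change, on both sides of each reaction. In the methoxymethyl member its methylene carbon is bound to C5, and its oxygen stands further off. In the fluoro member the fluorine atom itself is bound to C5.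

The reaction energies compared come from the single level B3LYP-D3(BJ)/def2-SVP, for the gas phase; two reaction energies within 1.0 kcal/mol of each other are too close to call; otherwise the more negative one is named as the lower; both reaction energies are defined alike: the difference between the separate, relaxed molecules of the two sides, with the left-hand side subtracted; the four numbers rest on the structures optimised at B3LYP-D3(BJ)/def2-SVP, on which the harmonic frequencies are computed at the same level; free energy is meant at 298.15 K, with each molecule as an ideal gas at 1 atm; a product that is one molecule has less free motion than the two reactants had, and only the free energy counts that loss of entropy.

In electronic energy the methoxymethyl member shows a reaction energy of -54.6 kcal/mol, the fluoro member one of -48.1 kcal/mol: the methoxymethyl member is lower in reaction energy by 6.5 kcal/mol.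

The reaction energies in free energy are -37.1 kcal/mol (the methoxymethyl member) and -31.5 kcal/mol (the fluoro member); the two differ by 5.6 kcal/mol, with the methoxymethyl member the lower.

Subtracting the methoxymethyl member's reaction energy from the fluoro member's gives the energy of a formal exchange: the fluoro member's reaction forwards, the methoxymethyl member's backwards.

On going from electronic energy to free energy the reaction energy of the methoxymethyl member shifts by +17.5 kcal/mol, the one of the fluoro member by +16.6 kcal/mol: the difference goes from +6.5 kcal/mol to +5.6 kcal/mol, a change of 0.9 kcal/mol.

For this class the count runs over 106 pairs, which draw on 78 reactions: by size, reaction energies shift by 16.6 kcal/mol in the median and differences change by 0.3 kcal/mol; eight in ten differences change by no more than 0.6 kcal/mol; for the 65 pairs that can be ranked in electronic energy, the ranking in free energy is the same in 59, reversed in none and too close to call in 6; this pair was itself counted.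

On a further pair from this class, the difference in electronic energy serves as the estimate in free energy, to within 0.6 kcal/mol eight times out of ten; in 59 of the 65 ranked pairs the lower member stays the same; one reaction energy alone shifts by 16.6 kcal/mol in the median, at least double the 0.3 kcal/mol of a difference; whether the harmonic treatment is right in itself, these counts do not say.

For this pair the rule is off by 0.9 kcal/mol, a miss outside the 0.6 kcal/mol that covers eight pairs in ten; the ranking is the same both times: the methoxymethyl member lies lower in electronic energy and in free energy.

How often such an estimate holds was counted on some computed cases of the class; for further cases it may hold less often.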